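For the step `O=c1o[cH:9][cH:4][c:5](-c2ccccc2)[cH:8]1.OC[C:3]#[CH:6]>>O=C1O[C@H:9]2[CH:4]=[C:5](c3ccccc3)[C@@H:8]1[C:3](CO)=[CH:6]2`, how high is the barrier, how long are the two forming bonds at the transition state, and what does that transition state look like?

The forecaster thought that the six-membered ring of the left-hand molecule would lend its four-carbon chain from C9 through C4 and C5 to C8, and that the triple bond would add across the two ends of that chain. The step drawn here, read from left to right, is a Diels-Alder reaction of a 2-pyrone with an alkyne. Partner A is `O=c1[cH:8][c:5](-c2ccccc2)[cH:4][cH:9]o1`, which bears C4, C5, C8 and C9, and partner B is `[CH:6]#[C:3]CO`, which bears C3 and C6. In the drawing, C3 bears the hydroxymethyl group, C6 is the terminal alkyne carbon, C5 bears the phenyl group, C8 stands next to the carbonyl carbon and C9 stands next to the ring oxygen. Two bonds form, C8-C3 and C9-C6, and the drawn product has double bonds between C3 and C6 and between C4 and C5.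

The forecaster reasoned that an alkyne with only a hydroxymethyl group would bring little polarization and no strong push or pull. It reasoned that the ring would pay for giving up its delocalization. The forecaster argued from these two points to its figure for the barrier. On the bonds, it expected C6 to pair with C9 and give the shorter contact, with C9 carrying the larger diene coefficient at that end. It expected C8-C3 to stay slightly longer because of the hydroxymethyl group and the neighbouring phenyl group. The forecaster judged that the transition state would sit roughly midway along the path.

Now the calculation. The path has a single stage, and the optimised saddle point carries a single imaginary frequency of 493i cm-1. The contact on the carbonyl side comes to C8-C3 at 2.31 Å at the transition state. The forecast of 2.32 Å for C8-C3 is 0.01 Å longer than the calculated value and counts as a hit. The contact on the ring-oxygen side comes to C9-C6 at 2.15 Å. The forecast of 2.22 Å for C9-C6 is 0.07 Å longer than the calculated value and counts as a hit. The finished bicycle shows C8-C3 at 1.53 Å at the product end of the path and C9-C6 at 1.52 Å.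

To follow how far the bonds have come, bond orders are Wiberg bond orders in the IAO basis and charges are IAO charges, at B3LYP-D3(BJ)/def2-SVP. The saddle point has a C8-C3 bond order of 0.29 at the transition state and a C9-C6 bond order of 0.37. Inside partner A the chain shows a C5-C4 bond order of 1.40, a C8-C5 bond order of 1.36 and a C4-C9 bond order of 1.37. The alkyne of partner B shows a C3-C6 bond order of 2.44. C8-C3 stands at 30% of its change in bond order, and C9-C6 stands at 37% of its change in bond order. On average the two forming bonds stand at 33% of their change in bond order. The blind forecast that the transition state would be central does not hold: this is an early transition state.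

Now the energetics. Barriers are counted from the complex of the two partners; unless something else is named they are given in electronic energy, in the gas phase, at PBE0-D3(BJ)/def2-TZVP//B3LYP-D3(BJ)/def2-SVP. Partner A has the HOMO of partner A at -6.5 eV at B3LYP-D3(BJ)/def2-SVP and the LUMO of partner A at -2.1 eV at B3LYP-D3(BJ)/def2-SVP. Partner B has the HOMO of partner B at -7.5 eV at B3LYP-D3(BJ)/def2-SVP and the LUMO of partner B at 0.4 eV at B3LYP-D3(BJ)/def2-SVP. Pairing these orbitals across the two molecules, the gap from the HOMO of partner B to the LUMO of partner A at B3LYP-D3(BJ)/def2-SVP, 5.3 eV, is smaller than the gap from the HOMO of partner A to the LUMO of partner B at B3LYP-D3(BJ)/def2-SVP, 6.9 eV. At the saddle point the two molecules carry a net charge of 0.00 e on partner A at the transition state and a net charge of 0.00 e on partner B at the transition state.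

Reaching the transition-state shape costs energy on both sides: the electronic distortion energy of partner A at B3LYP-D3(BJ)/def2-SVP in the gas phase, 19.2 kcal/mol, is larger than that of partner B, 12.7 kcal/mol. The 19.2 kcal/mol of electronic energy to distort partner A, the 12.7 kcal/mol of electronic energy to distort partner B and the electronic interaction energy of -15.0 kcal/mol between them add up to the barrier of 16.9 kcal/mol in electronic energy above the separated molecules at B3LYP-D3(BJ)/def2-SVP in the gas phase. Over the full path the calculation gives a -40.6 kcal/mol reaction energy in electronic energy between the minima at the two ends of the path at PBE0-D3(BJ)/def2-TZVP//B3LYP-D3(BJ)/def2-SVP in the gas phase. On the way, the path crosses a barrier in electronic energy above the complex of the two partners at PBE0-D3(BJ)/def2-TZVP//B3LYP-D3(BJ)/def2-SVP in the gas phase that comes to 21.0 kcal/mol. The blind forecast of 27.0 kcal/mol for the barrier in electronic energy above the complex of the two partners at PBE0-D3(BJ)/def2-TZVP//B3LYP-D3(BJ)/def2-SVP in the gas phase lies 6.0 kcal/mol over the calculated value.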